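On seeing `C[CH:9]([CH:2]=O)[C:4]1(C)N[NH:3]1` beside `C/[CH:9]=[C:4](\C)N[NH:3][CH:2]=O`, the forecaster thought of an acyl shift through a four-centre arrangement. The forecaster pictured the formyl carbon straddling its old carbon partner and its new nitrogen partner. The forecaster reasoned that such a shift would be intrinsically costly, since the migrating carbon should have to keep partial bonds to two atoms at once inside a small cycle. It reasoned that the nitrogen lone pair would be only partly engaged with the carbonyl group at that stage. The forecaster argued that the opening of the three-membered ring and the developing alkene should take something off this cost, and that the methyl groups should help the new double bond slightly. The barrier guessed from this weighing was expected to stay well above anything easy.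

What the drawn structures show can be said plainly. In the reactant C9 carries the formyl carbon C2 and is bonded to C4, and C4 belongs to a three-membered ring with two nitrogen atoms, one of them N3. Between reactant and product C2-C9 breaks, N3-C4 breaks and N3-C2 forms, while C4-C9 rises to a double bond. The four atoms C2, C9, C4 and N3 make up the ring of reacting atoms at the transition state, and the product is a single open-chain molecule.

For the geometry, the forecaster reasoned that the carbon-carbon bond to the migrating group should be stretched as is typical of such a bond partly broken in a migration. The forecaster thought the ring bond at nitrogen was weakened from the beginning, so that it should be somewhat less extended. The forecaster judged that bond making and bond breaking would both have advanced while the stabilisation of the product was not realised, and it concluded that the transition state should be central despite the expected release of energy.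

The geometry of the calculation comes next. The saddle point shows C2-C9 at 1.82 Å and N3-C4 at 1.78 Å and N3-C2 at 1.58 Å at the transition state. On the two bonds at N3: N3-C4 at the transition state, 1.78 Å, is longer than N3-C2, 1.58 Å. For the electronic description, charges are IAO charges and bond orders are Wiberg bond orders in the IAO basis, at B3LYP-D3(BJ)/def2-SVP on the data set's geometries. The calculation gives a C2-C9 bond order of 0.60 at the transition state, an N3-C4 bond order of 0.47 and an N3-C2 bond order of 0.77. The bond between the two carbon atoms of the coming alkene has a C4-C9 bond order of 1.19. On how far each has come: C2-C9 stands at 39% of its change in bond order, and N3-C2 stands at 62% of its change in bond order. For the ring bond, N3-C4 stands at 52% of its change in bond order. On the migrating carbon's two bonds: N3-C2 is further along than C2-C9 at the transition state. For the average, the three forming and breaking bonds have made 51% of their change in bond order on average at the transition state.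

For the energies a convention is needed: what follows is electronic energy at B3LYP-D3/TZVP in the gas phase wherever nothing else is named, with each barrier counted from the reactant as the data set optimised it on its own. The energies are the RGD1 data set's own, at B3LYP-D3/TZVP; the set assigned the saddle point to this reaction with a trained classifier and reports no path followed from it at a DFT level; bond orders and charges are ours, at B3LYP-D3(BJ)/def2-SVP on the data set's geometries. The data set lists this step in the opposite direction: the side told here as the reactant is the one that it lists as the product, and the barrier told here is counted from the data set's own energies of the saddle point and of that side. The calculation gives a barrier of 46.7 kcal/mol in electronic energy at B3LYP-D3/TZVP in the gas phase (above the reactant as the data set optimised it on its own). Between the two sides it gives a reaction energy of -23.4 kcal/mol in electronic energy at B3LYP-D3/TZVP in the gas phase (between the molecules of the two sides, each as the data set optimised it on its own). For the way back it gives a reverse barrier of 70.1 kcal/mol in electronic energy at B3LYP-D3/TZVP in the gas phase (above the product as the data set optimised it on its own).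

The verdicts can be taken item by item. On the barrier: the blind forecast of 36.0 kcal/mol for the barrier in electronic energy at B3LYP-D3/TZVP in the gas phase (above the reactant as the data set optimised it on its own) lies 10.7 kcal/mol under the calculated value. On the bond to the migrating carbon: the blind forecast of 2.05 Å for C2-C9 at the transition state is 0.23 Å longer than the calculated value. On the ring bond: the forecast of 1.85 Å for N3-C4 is 0.07 Å longer than the calculated value and counts as a hit. On the position of the saddle point: the blind forecast that the transition state would be central holds: the transition state is central.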